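`C[CH:1]=[N+:3]=[N-:6].CC(=O)O[CH:9]=[C:8](C)C`

Start with the bonds. C1-C9 forms. N6-C8 forms. Those are the only two new bonds, and nothing is marked as breaking.

Now the molecules. The first is `C[CH:1]=[N+:3]=[N-:6]`. C1 carries a methyl group and a hydrogen. It is double bonded to N3, which bears the positive formal charge. N3 is double bonded to N6, the terminal nitrogen with the negative formal charge. The second is `CC(=O)O[CH:9]=[C:8](C)C`. C9 carries the acetoxy oxygen and a hydrogen. C8 carries two methyl groups. C9 and C8 share a double bond.

I join the ends. C1 goes to C9, N6 goes to C8. That closes a ring: C1, N3, N6, C8, C9. The product is `CC(=O)O[C@H:9]1[C@@H:1](C)[N:3]=[N:6][C:8]1(C)C`. In the drawing C1-N3 drops to a single bond. C9-C8 drops to a single bond as well. N3 and N6 stay drawn double, and the formal charges are gone. The ring of reacting atoms at the transition state has five members, the same five atoms.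

So what is open? Where along the path does the transition state lie? How far have the two new bonds come there? Do all the bonds change in one go, or in separate stages? How high is the barrier?

I need conventions before I look at any number. On bonding: by bond order is meant the Wiberg bond order in the IAO basis, by charge the IAO charge. On energy: energies are given in electronic energy at B3LYP-D3(BJ)/def2-SVP in the gas phase, unless something else is named, and a barrier is counted from the complex of the two partners.

I walk from the reactant end. I take a point on the climb and look at the two gaps, carbon to carbon and nitrogen to carbon. The calculation finds that at 27% of the stretch of the path in which the bonds change the electronic energy at B3LYP-D3(BJ)/def2-SVP in the gas phase is 17.2 kcal/mol above the complex of the two partners, with C1-C9 at 2.39 Å (bond order 0.21), N6-C8 at 2.35 Å (0.18).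

Next question: where is the top? According to the computed path, the transition state comes at 37% of the stretch of the path in which the bonds change. And in terms of bond progress, judged by how far the bond changes have come, the transition state is early.

What about the two new bonds at that top? Here at the transition state, C1-C9 and N6-C8 are about equally far along.

I move past the saddle point. I look at the same two distances again, and at their bond orders. In the calculation, at 52% of the stretch of the path in which the bonds change the electronic energy at B3LYP-D3(BJ)/def2-SVP in the gas phase is 15.2 kcal/mol above the complex of the two partners, with C1-C9 at 2.10 Å (bond order 0.56), N6-C8 at 2.12 Å (0.47).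

Each new bond has a midpoint of its own on this stretch. For the carbon-carbon bond, C1-C9 is half changed at 47% of the stretch of the path in which the bonds change. For the nitrogen-carbon bond, N6-C8 is half changed at 52% of that stretch.

That leaves the shape of the whole event. Is there a pause anywhere between the changes? Followed from end to end, along the path the bonds change in one stage.

Last, the height of the climb. The path itself has an 18.6 kcal/mol barrier in electronic energy above the complex of the two partners at B3LYP-D3(BJ)/def2-SVP in the gas phase. Beside it, on the same geometries, stands a 20.5 kcal/mol barrier in electronic energy above the complex of the two partners at ωB97M-V/def2-TZVP//B3LYP-D3(BJ)/def2-SVP in the gas phase.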